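Student: If I quote a barrier for this rearrangement, how much does the number depend on the level at which it was computed?

Tutor: Start with the molecule, `CC(C)O/[CH:6]=[CH:4]\[CH2:3][O:2][CH:7]=[CH2:8]`. It holds two carbon-carbon double bonds joined through an oxygen and a methylene group. O2 carries a vinyl group on one side, C7 and the terminal methylene C8, and the methylene C3 on the other. C3 is attached to C4, which is doubly bonded to C6, and C6 bears an isopropoxy group. Counting from C8 through C7, O2, C3 and C4 to C6 gives a chain of six atoms with a double bond at each end.

Now look at the product, `CC(C)O[C@H:6]([CH2:8][CH:7]=[O:2])[CH:4]=[CH2:3]`. C8-C6 forms and O2-C3 breaks. Of the bonds in between, C7-O2 rises to a double bond, which makes an aldehyde, and C3-C4 rises to a double bond, which leaves a terminal vinyl group. C8-C7 drops to a single bond, and C4-C6 drops to a single bond. C6 still carries its isopropoxy group and is now a stereocentre. At the saddle point the reacting atoms form a ring of six atoms in a chair shape.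

Before any energy, the convention: the level is B3LYP-D3(BJ)/def2-SVP in the gas phase and the energies are given in electronic energy, unless something else is named; a barrier is counted from the reactant at its lowest located minimum. The saddle point and the minima on both sides were optimised at that level, and every other level is a single point on those geometries. What does leaving the geometry's own level do to the barrier? How high is the barrier at each of the other levels?

Take the shifts one at a time, beginning with the level that keeps the same name in front of a different basis set: in electronic energy in the gas phase, the change from B3LYP-D3(BJ)/def2-SVP to B3LYP-D3(BJ)/6-31G(d)//B3LYP-D3(BJ)/def2-SVP lowers the barrier, counted from the reactant at its lowest located minimum, by 1.4 kcal/mol. For the next level, in electronic energy in the gas phase, the change from B3LYP-D3(BJ)/def2-SVP to M06-2X/def2-TZVP//B3LYP-D3(BJ)/def2-SVP raises the barrier, counted from the reactant at its lowest located minimum, by 7.3 kcal/mol. For the last one, in electronic energy in the gas phase, the change from B3LYP-D3(BJ)/def2-SVP to ωB97X-D/6-311+G(d,p)//B3LYP-D3(BJ)/def2-SVP raises the barrier, counted from the reactant at its lowest located minimum, by 5.0 kcal/mol.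

With the shifts in hand, here are the barriers in the same order of levels: on the geometries optimised at B3LYP-D3(BJ)/def2-SVP, the saddle point's and those of the minima on both sides, the barrier in electronic energy above the reactant at its lowest located minimum in the gas phase comes to 26.7 kcal/mol at B3LYP-D3(BJ)/def2-SVP, 25.2 kcal/mol at B3LYP-D3(BJ)/6-31G(d), 34.0 kcal/mol at M06-2X/def2-TZVP and 31.6 kcal/mol at ωB97X-D/6-311+G(d,p).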